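Let us start with what is on the board: `CCC[CH2:3][OH:8].C[C:1](CF)=[O:4]>>CCC[CH:3]=[O:8].C[C@@H:1](CF)[OH:4]`. C3 carries a propyl chain, the hydroxyl oxygen O8 and H3. C1 carries a methyl group, a fluoromethyl group and the carbonyl oxygen O4. As drawn, from left to right, this step is an uncatalysed transfer of two hydrogens from an alcohol to a carbonyl group. We read the changes off the drawing: H3-C3 and O8-H8 break, H3-C1 and H8-O4 form, C3-O8 rises to a double bond, and C1-O4 drops to a single bond.

How hard should this be? The forecaster reasoned that no metal or acid or base stood by to activate the pair. It reasoned that H3 would have to move from a neutral carbon onto a carbonyl carbon of limited electrophilicity. It argued that the fluoromethyl group should help C1 accept H3, but that a strong bond to C3 would still have to break.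

For the overall energy, the forecaster reasoned that making an aldehyde at the cost of a ketone should be mildly uphill. It argued that the fluoromethyl group would work against this by disfavouring the carbonyl beside it. It concluded that the step should still lie on the uphill side.

We now fix our terms: the setting, unless another is named: electronic energy, ωB97M-V/def2-TZVP//B3LYP-D3(BJ)/def2-SVP, the gas phase, with a barrier measured from the separated molecules. In the calculation the saddle point stands at a 28.0 kcal/mol barrier above the separated molecules, in electronic energy at ωB97M-V/def2-TZVP//B3LYP-D3(BJ)/def2-SVP in the gas phase. The blind forecast of 42.0 kcal/mol for the barrier in electronic energy above the separated molecules at ωB97M-V/def2-TZVP//B3LYP-D3(BJ)/def2-SVP in the gas phase proved 14.0 kcal/mol too high.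

Let us walk through the kinds of energy. Zero-point energy brings us to a 25.4 kcal/mol barrier above the separated molecules, in electronic energy with zero-point energy at ωB97M-V/def2-TZVP//B3LYP-D3(BJ)/def2-SVP in the gas phase. Enthalpy comes next, with a 24.6 kcal/mol barrier above the separated molecules, in enthalpy at ωB97M-V/def2-TZVP//B3LYP-D3(BJ)/def2-SVP in the gas phase. Free energy gives us a 37.7 kcal/mol barrier above the separated molecules, in free energy (harmonic, 1 atm) at ωB97M-V/def2-TZVP//B3LYP-D3(BJ)/def2-SVP in the gas phase. The Grimme treatment of the low modes gives a 38.6 kcal/mol barrier above the separated molecules, in free energy (low modes after Grimme, 1 atm) at ωB97M-V/def2-TZVP//B3LYP-D3(BJ)/def2-SVP in the gas phase.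

The standard state of a free energy for dissolved species is the reference concentration at which each species is counted, a molar scale in place of a pressure scale. On that scale the harmonic treatment gives a 35.8 kcal/mol barrier above the separated molecules, in free energy (harmonic, 1 M) at ωB97M-V/def2-TZVP//B3LYP-D3(BJ)/def2-SVP in the gas phase. With the Grimme low modes we write a 36.7 kcal/mol barrier above the separated molecules, in free energy (low modes after Grimme, 1 M) at ωB97M-V/def2-TZVP//B3LYP-D3(BJ)/def2-SVP in the gas phase.

Now we move the zero to the complex. There the calculation has a 34.9 kcal/mol barrier above the complex of the two partners, in electronic energy at ωB97M-V/def2-TZVP//B3LYP-D3(BJ)/def2-SVP in the gas phase. The free-energy counterpart on the molar scale is a 32.9 kcal/mol barrier above the complex of the two partners, in free energy (low modes after Grimme, 1 M) at ωB97M-V/def2-TZVP//B3LYP-D3(BJ)/def2-SVP in the gas phase. At the geometry level, counted from the complex of the two partners the barrier in electronic energy at B3LYP-D3(BJ)/def2-SVP in the gas phase is 10.8 kcal/mol higher than counted from the separated molecules. One caution: in a basis of this size each partner borrows the other's basis functions once the two are close, which lowers the complex and the transition state by a few kcal/mol against the separated molecules (basis-set superposition).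

Now, where does the step lead? We arrive at a reaction energy of -0.8 kcal/mol between the separate, relaxed molecules of the two sides, in electronic energy at ωB97M-V/def2-TZVP//B3LYP-D3(BJ)/def2-SVP in the gas phase. The blind forecast of 2.0 kcal/mol for the reaction energy in electronic energy between the separate, relaxed molecules of the two sides at ωB97M-V/def2-TZVP//B3LYP-D3(BJ)/def2-SVP in the gas phase proved 2.8 kcal/mol too high. The path itself has a reaction energy of 0.7 kcal/mol between the minima at the two ends of the path, in electronic energy at ωB97M-V/def2-TZVP//B3LYP-D3(BJ)/def2-SVP in the gas phase. We also note a reaction energy of 0.9 kcal/mol between the minima at the two ends of the path, in electronic energy at B3LYP-D3(BJ)/def2-SVP in the gas phase.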